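Notes to self, the step to keep in mind: `O=c1c2c(OCC3CCCCC3)cccc2occ1C[N:6](CCC[CH2:8][Br:2])C(C)(C)CO>>C1CCC(COc2cccc3c2c(c(co3)C[N+:6]2(C(C)(CO)C)[CH2:8]CCC2)=O)CC1.[Br-:2]`.

The forecaster reasoned on sight that the lone pair of N6 would attack C8 from the back and push out bromide. The forecaster argued that a neutral reactant giving a cation and an anion would separate charge. In the gas phase that separation should be the main cost. The short tether should bend the approach at C8 away from a straight line, and that bend should cost something too. The forecaster thought that the groups on N6 would add further cost as it became quaternary. The ring-bearing group on N6 should also make it a slightly poorer nucleophile. Against this, the hydroxyl group should reach the bromine and offer a weak contact as negative charge gathered there. Bromide should be a good leaving group, and the attraction between the nearby ions should offset part of the cost. The forecaster weighed these items and committed to one figure for the barrier. The forecaster reasoned that charge separation in the gas phase would demand a late transition state. The forecaster pictured C8-Br2 greatly stretched there and N6-C8 long but advanced.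

Now to the drawn structures and the calculation. The reactant is neutral, with a four-carbon chain on N6 that ends in C8 bearing Br2. Between the two sides, N6-C8 forms and C8-Br2 breaks. The product ring has five members, one nitrogen and four carbons, and that nitrogen carries a formal positive charge.

The change drawn is a displacement of bromide by an amine of the same chain, which closes a ring.

Behind both energies and geometries stands a neural network potential named OrbMol v2.

Gas-phase electronic energy is meant, measured from the starting minimum.

The ring closure costs a barrier of 25.9 kcal/mol. The blind guess of 25.0 kcal/mol for the barrier came out 0.9 kcal/mol too low. For the step as a whole, the calculation shows an 8.8 kcal/mol reaction energy between the minima at either end, where the products stay together as an ion pair. The barrier is that of one starting conformer.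

Next, the two changing bonds at the saddle point. GFN2-xTB yielded the Wiberg bond orders. The computed structure there has N6-C8 with a bond order of 0.31 in the transition state, alongside C8-Br2 with a bond order of 0.57. By these bond orders, the transition state comes earlier than the late one the forecaster expected.

On to the lengths, with the new bond taken up here. The computed saddle point shows N6-C8 measuring 2.09 Å at the saddle. The guess of 2.08 Å for N6-C8 lay 0.01 Å too short. The product has N6-C8 measuring 1.53 Å at the product end of the path.

Then the bond to bromine. The reactant has C8-Br2 at 1.95 Å in the path's first minimum, and the saddle point has C8-Br2 measuring 2.48 Å in the transition structure. The forecast of 2.55 Å for C8-Br2 was 0.07 Å too long. The potential aims to copy ωB97M-V in def2-TZVPD. The uphill reaction energy belongs to the gas phase. A polar solvent stabilises the ammonium and bromide ions, and there such a ring closure runs downhill.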